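How far along its path does the saddle point of this step lie, and does the step go with its class?

Begin at the reactant end of the path, before any bond has started to change. The step as drawn runs `COc1ccc([C:1]2=[C:3](Cl)[C:7](=O)[C:5](=[O:2])[N:6]2C)cc1>>COc1ccc(/[C:1]([C:3](Cl)=[C:7]=O)=[N:6]\C)cc1.[C-:5]#[O+:2]`. The step drawn here, read from left to right, is a loss of carbon monoxide from a pyrrole-2,3-dione to an imidoylketene.

Stay with the left-hand structure for a moment. The reactant `COc1ccc([C:1]2=[C:3](Cl)[C:7](=O)[C:5](=[O:2])[N:6]2C)cc1` is built on one five-membered ring. Going round it from the carbon that carries the aryl group, the ring atoms are C1, C3, C7, C5 and N6, and N6 closes back onto C1. C1 and C3 share the carbon-carbon double bond of the ring. C7 and C5 are two neighbouring carbonyl carbons: C7 is a ketone carbon with its oxygen outside the ring, and C5 is an amide carbonyl carbon, double-bonded to O2 and bonded to N6.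

Now look at what sits on these atoms. C1 bears a phenyl ring with a methoxy group para to C1. C3 bears a chlorine atom. N6 bears a methyl group. C5 and C7 carry nothing beyond their oxygens.

Now the change itself. Two bonds break, N6-C5 and C5-C7, and both of them end at C5. These are the two ring bonds that hold C5, so with both broken, C5 leaves with O2 as carbon monoxide, `[C-:5]#[O+:2]`, and C5-O2 becomes the triple bond of that small molecule. One molecule goes in and two come out.

What remains of the ring is the open chain `C/[N:6]=[C:1](/[C:3](Cl)=[C:7]=O)c1ccc(OC)cc1`. N6-C1 rises to a double bond, which gives an imine: C1 still holds the aryl group and N6 still holds the methyl group. C7-C3 rises to a double bond, and C7 keeps its oxygen, so C3, C7 and that oxygen make up the ketene unit, with the chlorine atom still on C3. C3-C1 drops to a single bond and now links the imine carbon to the ketene unit. Every bond that changes in this fragment already stood in the ring, and no two atoms become bonded that were apart in the reactant.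

Counted from the minimum at the reactant end of the path, the energies are electronic, at B3LYP-D3(BJ)/def2-SVP in the gas phase; how far a bond has come is measured by the share made of its change in Wiberg bond order from end to end of the path. The barrier comes to 51.6 kcal/mol, the reaction energy to +44.1 kcal/mol. The saddle point in numbers: N6-C5 2.16 Å (bond order 0.27) and C5-C7 2.32 Å (bond order 0.20). 77%: so far, on the mean, the two breaking bonds have come at the saddle point; over 227 steps of the class, computed alike, the median is 74%, and the middle eight tenths run from 71% to 77%: this step lies at the upper edge of that span, within a point of its end. Of these steps the half with a reaction energy of +38.0 kcal/mol or under has its saddle points at a median of 73%, the other half at 76%: in this class the bonds have come less far at the saddle points of the less uphill steps; this step is of the more uphill half. Its class beside two others computed alike, in the order of their median reaction energies; each gives that median and the median of how far the bonds have come at the saddle points: 263 steps of the kind a 1,3-dipolar cycloaddition of an azomethine ylide to an alkene: -43.1 kcal/mol, 26%; 119 steps of the kind a [2+2] cycloaddition of two ketenes to a 4-alkylidene beta-lactone (the diketene type): -30.8 kcal/mol, 33%; this step's own class, 227 steps: +38.0 kcal/mol, 74%. In this step's class the bonds have come within 3 points of the class's median in eight of ten or more of the steps: so much to allow for on a next step of the class; less far the less uphill that next step is. B3LYP-D3(BJ)/def2-SVP puts this step's reaction energy too high: on the same geometries ωB97M-V/def2-TZVP gives +35.0 kcal/mol. At ωB97M-V/def2-TZVP the median reaction energy for this step's class would be about +29 kcal/mol in place of +38.0 kcal/mol. At ωB97M-V/def2-TZVP the median reaction energy for the 1,3-dipolar cycloaddition of an azomethine ylide to an alkene would be about -52 kcal/mol in place of -43.1 kcal/mol.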